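What could the forecaster see? The drawn structures, the bonds that change, the level and the medium. What stayed out of its sight? Every number of the calculation. The reaction as drawn is `COC(OC)[C:7](=[O:3])[CH:8]=[C:9]=[O:2].C1C[C:6](=[O:5])C1>>COC(OC)[C:7]1=[CH:8][C:9](=[O:2])[O:5][C:6]2(CCC2)[O:3]1`.

The step drawn here, read from left to right, is a [4+2] cycloaddition of an alpha-oxoketene with a carbonyl compound to a 1,3-dioxin-4-one.

Partner A is `COC(OC)[C:7](=[O:3])[CH:8]=[C:9]=[O:2]`, which bears O2, O3, C7, C8 and C9, and partner B is `[O:5]=[C:6]1CCC1`, which bears O5 and C6. In partner A, C7 carries the dimethoxymethyl group and the carbonyl oxygen O3, C8 bears one hydrogen, and C9 is the ketene carbon with O2. Partner B is a ketone in a four-membered ring. Its carbonyl group is made of C6 and O5. Two bonds form, O3-C6 and C9-O5. As drawn, C7-C8 rises to a double bond, while O3-C7, C8-C9 and C6-O5 each drop to a single bond. The product holds a six-membered ring with two ring oxygens, and this ring shares one carbon with the four-membered ring.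

From these structures the forecaster reasoned that the ketene carbon C9 should be strongly electrophilic. It reasoned that O5 should be a good lone-pair donor toward C9, and that C9-O5 should be short at the transition state. The forecaster thought that O3 should be a weak nucleophile and that C6 should become reactive only as O5 builds positive character. It expected O3-C6 to lag and to stay long. The forecaster judged that a transition state with these two bonds should be central. The forecaster reasoned that the change of C6 from trigonal to tetrahedral should make cyclobutanone more reactive than an ordinary ketone. It expected the small ring to allow easy approach and to lower the barrier. It guessed a figure for the barrier and for each of the two lengths.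

So how high is the climb? Energies are given in electronic energy at ωB97M-V/def2-TZVP//B3LYP-D3(BJ)/def2-SVP in the gas phase, unless something else is named, and a barrier is counted from the separated molecules. The calculation reaches a barrier in electronic energy above the separated molecules at M06-2X/6-311+G(d,p)//B3LYP-D3(BJ)/def2-SVP in the gas phase that comes to 4.4 kcal/mol. Next comes a barrier in electronic energy above the separated molecules at ωB97M-V/def2-TZVP//B3LYP-D3(BJ)/def2-SVP in the gas phase that comes to 3.6 kcal/mol. The blind forecast of 16.0 kcal/mol for the barrier in electronic energy above the separated molecules at ωB97M-V/def2-TZVP//B3LYP-D3(BJ)/def2-SVP in the gas phase came out 12.4 kcal/mol too high.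

Does anything lie between the two ends of the path? The path has a single stage. The step closes with a reaction energy of -28.1 kcal/mol in electronic energy between the separate, relaxed molecules of the two sides at ωB97M-V/def2-TZVP//B3LYP-D3(BJ)/def2-SVP in the gas phase.

What does it cost to bring each molecule into its shape at the saddle point? The electronic distortion energy of partner A at B3LYP-D3(BJ)/def2-SVP in the gas phase, 18.4 kcal/mol, is larger than that of partner B, 3.4 kcal/mol. Opposite these costs stands an electronic interaction energy of -22.6 kcal/mol between the two distorted partners at the transition state at B3LYP-D3(BJ)/def2-SVP in the gas phase. Which pairing of frontier orbitals lies closer? The gap from the HOMO of partner B to the LUMO of partner A at B3LYP-D3(BJ)/def2-SVP, 5.2 eV, is smaller than the gap from the HOMO of partner A to the LUMO of partner B at B3LYP-D3(BJ)/def2-SVP, 6.2 eV.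

Now the geometry, one new bond at a time. The optimised structure has an O3-C6 distance of 2.20 Å at the transition state. The forecast of 2.30 Å for O3-C6 came out 0.10 Å too long, which counts as a hit. The second new bond shows a C9-O5 distance of 1.91 Å. The forecast of 1.75 Å for C9-O5 came out 0.16 Å too short. For scale, the finished ring has an O3-C6 distance of 1.43 Å at the product end of the path and a C9-O5 distance of 1.38 Å.

A distance alone leaves open how much bonding exists, so bond orders have to be consulted. The charges are IAO charges and the bond orders are of Wiberg's kind, in the IAO basis, at B3LYP-D3(BJ)/def2-SVP. The saddle point carries a bond order of 0.16 for O3-C6 at the transition state and a bond order of 0.33 for C9-O5. What of the bonds already present in partner A? The calculation has a bond order of 1.60 for O3-C7 and a bond order of 1.26 for C7-C8, and beside them stands a bond order of 1.41 for C8-C9. In partner B there is a bond order of 1.64 for C6-O5.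

Has charge moved on the atoms of that carbonyl group? O5 goes from -0.41 e on O5 at the reactant end of the path to -0.36 e on O5 at the transition state. C6 goes from 0.40 e on C6 at the reactant end of the path to 0.43 e on C6 at the transition state.

How far along the path, then, does the saddle point stand? O3-C6 has made 17% of its change in bond order, and C9-O5 has made 34% of its change in bond order. On average the two forming bonds stand at 26% of their change in bond order. As to the look of the transition state, the blind forecast that the transition state would be central does not hold: this is an early transition state.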